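`Fc1c(F)c(F)c([C:3]#[N+:4][S-:1])c(F)c1F.C[C:9]#[C:5]Br>>C[c:9]1[s:1][n:4][c:3](-c2c(F)c(F)c(F)c(F)c2F)[c:5]1Br`

`Fc1c(F)c(F)c([C:3]#[N+:4][S-:1])c(F)c1F.C[C:9]#[C:5]CO>>C[c:9]1[s:1][n:4][c:3](-c2c(F)c(F)c(F)c(F)c2F)[c:5]1CO`

The pair shown is made of two reactions of a single class: from left to right as drawn, a 1,3-dipolar cycloaddition of a nitrile sulfide to an alkyne each time.

The single change between the two structures is the group on C5: a bromine atom in the bromo member, a hydroxymethyl group in the hydroxymethyl member. Two molecules stand on the left-hand side of each reaction. One is the nitrile sulfide, common to both members: a pentafluorophenyl ring on C3, a triple bond C3-N4, and S1 bonded to N4, with a formal positive charge on N4 and a formal negative charge on S1. The other is an alkyne with the triple bond C5-C9, a methyl group on C9 and the varied group on C5. One molecule stands on the right-hand side of each reaction: an isothiazole, a five-membered ring of S1, N4, C3, C5 and C9. This right-hand side has two bonds that the left-hand side lacks, the new bonds C3-C5 and S1-C9. The two triple bonds C3-N4 and C5-C9 are gone, and each of these atom pairs remains bonded within the ring. The formal charges on N4 and S1 are gone as well. The varied group is bonded directly to C5 on both sides, and therefore sits on an atom whose bonds change: an alkyne carbon on the left, and on the right a ring carbon bonded to C3 and C9.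

The four reaction energies are electronic energies, computed for the gas phase; reactants and products keep the structures optimised at B3LYP-D3(BJ)/def2-SVP, at whichever level their energy is computed; two reaction energies within 1.0 kcal/mol of each other are too close to call; otherwise the more negative one is named as the lower; both reaction energies are defined alike: the difference between the separate, relaxed molecules of the two sides, with the left-hand side subtracted.

The bromo member has a reaction energy of -73.2 kcal/mol at B3LYP/def2-SVP, the hydroxymethyl member one of -71.3 kcal/mol, so that the bromo member lies 1.9 kcal/mol lower.

The bromo member's reaction energy at B3LYP-D3(BJ)/def2-SVP amounts to -83.5 kcal/mol, the hydroxymethyl member's to -81.7 kcal/mol: a difference of 1.8 kcal/mol, and the bromo member lies lower.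

The difference, the hydroxymethyl member's reaction energy less the bromo member's, is itself a reaction energy: that of a formal exchange, the hydroxymethyl member's reaction run forwards and the bromo member's run backwards.

The bromo member's reaction energy shifts by -10.3 kcal/mol between B3LYP/def2-SVP and B3LYP-D3(BJ)/def2-SVP; the hydroxymethyl member's shifts by -10.4 kcal/mol; the difference reads +1.9 kcal/mol at B3LYP/def2-SVP and +1.8 kcal/mol at B3LYP-D3(BJ)/def2-SVP and so changes by 0.1 kcal/mol.

From 281 reactions of this class 363 pairs were formed and counted: the median shift of a reaction energy is 8.2 kcal/mol in size, the median change of a difference 0.3 kcal/mol; eight in ten differences change by 0.9 kcal/mol or less; ranking is possible at B3LYP/def2-SVP for 216 pairs: at B3LYP-D3(BJ)/def2-SVP the ranking comes out the same in 176, opposite in none, too close to call in 40; that count includes this pair.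

In the case of one more pair from this class, the difference at B3LYP/def2-SVP serves as the estimate at B3LYP-D3(BJ)/def2-SVP, to within 0.9 kcal/mol eight times out of ten; the ranking is kept in 176 of 216 ranked pairs; the 0.3 kcal/mol of a difference compares with 8.2 kcal/mol for a reaction energy on its own: at least double; what is measured is the change of level, not the error of either level.

This pair: a change of 0.1 kcal/mol in the difference, within the 0.9 kcal/mol that covers eight pairs in ten; at B3LYP/def2-SVP as at B3LYP-D3(BJ)/def2-SVP, the lower reaction energy belongs to the bromo member.

How often such an estimate holds was counted on some computed cases of the class; for further cases it may hold less often.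

B3LYP-D3(BJ)/def2-SVP puts the reaction energies too high: on the same geometries ωB97M-V/def2-TZVP gives -93.4 kcal/mol for the bromo member and -89.9 kcal/mol for the hydroxymethyl member.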